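`Br[C:9]([CH:5]=[CH2:4])=[CH2:8].O=C1N(C2CC2)C(=O)[CH:2]=[CH:6]1`

Two new bonds have to be made: C4-C6 forms and C8-C2 forms. They join the two methylene ends, C4 and C8, of `Br[C:9]([CH:5]=[CH2:4])=[CH2:8]` to the two ring carbons C6 and C2 of `O=C1N(C2CC2)C(=O)[CH:2]=[CH:6]1`. Nothing is cut off from either molecule, so every atom of the two reactants is found again in `O=C1N(C2CC2)C(=O)[C@@H:2]2[CH2:8][C:9](Br)=[CH:5][CH2:4][C@H:6]12`.

What happens to the bonds between these ends? C4-C5 drops to a single bond, and C9-C8 drops to a single bond as well. C5-C9, which lies between them, rises to a double bond. C6-C2 drops to a single bond. The bromine stays on C9 throughout, and the nitrogen keeps its cyclopropyl group.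

What shape does the saddle point have? The reacting atoms C4, C5, C9, C8, C2 and C6 form a ring of six atoms there, and the approach is endo. This saddle point and the minima on both sides of it were optimised at B3LYP-D3(BJ)/def2-SVP in the gas phase. Every other level named below is a single point on those same structures.

How high is the barrier, and how does the number depend on the level that is asked? A convention comes before any answer: barriers are counted from the separated molecules; unless something else is named they are given in electronic energy, in the gas phase, at B3LYP-D3(BJ)/def2-SVP.

What does a change of the method do while the basis set is kept? According to the calculation, in electronic energy in the gas phase, the change from B3LYP-D3(BJ)/def2-SVP to PBE0-D3(BJ)/def2-SVP//B3LYP-D3(BJ)/def2-SVP lowers the barrier, counted from the separated molecules, by 1.4 kcal/mol.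

What does the same method do with the triple-zeta basis set in place? Here in electronic energy in the gas phase, the change from B3LYP-D3(BJ)/def2-SVP to PBE0-D3(BJ)/def2-TZVP//B3LYP-D3(BJ)/def2-SVP raises the barrier, counted from the separated molecules, by 2.1 kcal/mol.

And what of the third alternative, which also uses the triple-zeta basis set? For this one, in electronic energy in the gas phase, the change from B3LYP-D3(BJ)/def2-SVP to ωB97X-D/def2-TZVP//B3LYP-D3(BJ)/def2-SVP raises the barrier, counted from the separated molecules, by 8.8 kcal/mol.

Which barriers stand behind these shifts? At the geometry's own level the saddle point has a 4.3 kcal/mol barrier in electronic energy above the separated molecules at B3LYP-D3(BJ)/def2-SVP in the gas phase. The next level in the same order yields a 2.9 kcal/mol barrier in electronic energy above the separated molecules at PBE0-D3(BJ)/def2-SVP//B3LYP-D3(BJ)/def2-SVP in the gas phase. Then comes a 6.4 kcal/mol barrier in electronic energy above the separated molecules at PBE0-D3(BJ)/def2-TZVP//B3LYP-D3(BJ)/def2-SVP in the gas phase. The remaining single point returns a 13.1 kcal/mol barrier in electronic energy above the separated molecules at ωB97X-D/def2-TZVP//B3LYP-D3(BJ)/def2-SVP in the gas phase.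

What energy separates the two sides of the step? The computed result at the geometry's own level is a -51.6 kcal/mol reaction energy in electronic energy between the separate, relaxed molecules of the two sides at B3LYP-D3(BJ)/def2-SVP in the gas phase. The second level has a -62.0 kcal/mol reaction energy in electronic energy between the separate, relaxed molecules of the two sides at PBE0-D3(BJ)/def2-SVP//B3LYP-D3(BJ)/def2-SVP in the gas phase. The third has a -54.8 kcal/mol reaction energy in electronic energy between the separate, relaxed molecules of the two sides at PBE0-D3(BJ)/def2-TZVP//B3LYP-D3(BJ)/def2-SVP in the gas phase. The fourth has a -51.6 kcal/mol reaction energy in electronic energy between the separate, relaxed molecules of the two sides at ωB97X-D/def2-TZVP//B3LYP-D3(BJ)/def2-SVP in the gas phase.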